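The question is how high the barrier of this step is, and how that number depends on the way it is quoted.

In `C/[CH:6]=[N+:4](/C)[O-:2]`, C6 carries a methyl group and one hydrogen and is doubly bonded to N4, and N4 carries a methyl group and O2, with a positive formal charge on N4 and a negative one on O2. In `CC/[CH:1]=[N:8]/C`, C1 carries an ethyl group and one hydrogen and is doubly bonded to N8, which carries a methyl group. The reaction as drawn is `C/[CH:6]=[N+:4](/C)[O-:2].CC/[CH:1]=[N:8]/C>>CC[C@@H:1]1[O:2][N:4](C)[C@H:6](C)[N:8]1C`. As drawn, from left to right, this step is a 1,3-dipolar cycloaddition of a nitrone to an imine. Two bonds form, C6-N8 and O2-C1. C6-N4 drops to a single bond, and N8-C1 drops to a single bond. The product therefore carries a ring of five atoms: C1, O2, N4, C6 and N8. The transition state is the exo one.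

How high does that saddle point stand? How far does the figure move from one kind of energy to the next? And from which zero is it counted?

Throughout, energies are given in electronic energy at ωB97M-V/def2-TZVP//B3LYP-D3(BJ)/def2-SVP in the gas phase and a barrier is counted from the separated molecules, unless something else is named. For this step the calculation gives a 14.0 kcal/mol barrier in electronic energy above the separated molecules at ωB97M-V/def2-TZVP//B3LYP-D3(BJ)/def2-SVP in the gas phase.

Zero-point energy is the vibrational energy that a molecule keeps even in its lowest quantum state. Counting it, the step has a 16.1 kcal/mol barrier in electronic energy with zero-point energy above the separated molecules at ωB97M-V/def2-TZVP//B3LYP-D3(BJ)/def2-SVP in the gas phase. Going on to enthalpy, the saddle point lies at a 15.2 kcal/mol barrier in enthalpy above the separated molecules at ωB97M-V/def2-TZVP//B3LYP-D3(BJ)/def2-SVP in the gas phase. The next kind brings a 29.7 kcal/mol barrier in free energy (harmonic, 1 atm) above the separated molecules at ωB97M-V/def2-TZVP//B3LYP-D3(BJ)/def2-SVP in the gas phase. The treatment of the low modes yields a 30.0 kcal/mol barrier in free energy (low modes after Grimme, 1 atm) above the separated molecules at ωB97M-V/def2-TZVP//B3LYP-D3(BJ)/def2-SVP in the gas phase. The standard state is the last term to change, and it leads to a 27.8 kcal/mol barrier in free energy (harmonic, 1 M) above the separated molecules at ωB97M-V/def2-TZVP//B3LYP-D3(BJ)/def2-SVP in the gas phase. With both changes in place, the step shows a 28.1 kcal/mol barrier in free energy (low modes after Grimme, 1 M) above the separated molecules at ωB97M-V/def2-TZVP//B3LYP-D3(BJ)/def2-SVP in the gas phase.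

All of these figures start from the separated molecules. The two partners also form a complex, and this minimum at the reactant end of the path is a second zero. From that complex the calculation finds a 19.6 kcal/mol barrier in electronic energy above the complex of the two partners at ωB97M-V/def2-TZVP//B3LYP-D3(BJ)/def2-SVP in the gas phase. The same zero in free energy gives a 23.8 kcal/mol barrier in free energy (harmonic, 1 atm) above the complex of the two partners at ωB97M-V/def2-TZVP//B3LYP-D3(BJ)/def2-SVP in the gas phase.

How far apart do the two zeros lie? Counted from the complex of the two partners the barrier in electronic energy at B3LYP-D3(BJ)/def2-SVP in the gas phase is 7.3 kcal/mol higher than counted from the separated molecules. One caution: in a basis of this size each partner borrows the other's basis functions once the two are close, which lowers the complex and the transition state by a few kcal/mol against the separated molecules (basis-set superposition).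

Where does the step lead? The step has a reaction energy that comes to -18.4 kcal/mol in electronic energy between the minima at the two ends of the path at ωB97M-V/def2-TZVP//B3LYP-D3(BJ)/def2-SVP in the gas phase. The path shows a reaction energy that comes to -13.5 kcal/mol in electronic energy between the minima at the two ends of the path at B3LYP-D3(BJ)/def2-SVP in the gas phase.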